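The same two molecules start both paths, and what differs between the paths is which atom bonds to which. One partner is the diazo compound `C[CH:3]=[N+:8]=[N-:7]`. C3 carries a methyl group and a hydrogen, N8 stands between C3 and N7, and the formal charges are plus on N8 and minus on N7. The other partner is the alkyne `C[C:6]#[C:1]C1CCCC1`. C6 carries a methyl group, C1 carries a cyclopentyl ring, and neither alkyne carbon has a hydrogen. The two ends of the diazo chain, C3 and N7, must each find one alkyne carbon, and there are two ways of pairing them.

Path 1 is drawn as `C[CH:3]=[N+:8]=[N-:7].C[C:6]#[C:1]C1CCCC1>>C[C@@H:3]1[N:8]=[N:7][C:1](C2CCCC2)=[C:6]1C`. Here C3-C6 forms and N7-C1 forms, and the product `C[C:6]1=[C:1](C2CCCC2)[N:7]=[N:8][C@H:3]1C` has a five-membered ring running C3, N8, N7, C1, C6. The cyclopentyl-bearing carbon is bonded to nitrogen in this ring.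

Path 2 is drawn as `C[CH:3]=[N+:8]=[N-:7].C[C:6]#[C:1]C1CCCC1>>C[C@H:3]1[N:8]=[N:7][C:6](C)=[C:1]1C1CCCC1`. Here C3-C1 forms and N7-C6 forms, and the product `C[C:6]1=[C:1](C2CCCC2)[C@@H:3](C)[N:8]=[N:7]1` has a five-membered ring running C3, N8, N7, C6, C1. Now the methyl-bearing alkyne carbon is the one bonded to nitrogen.

On each path C3-N8 drops to a single bond, C1-C6 drops from a triple to a double bond, and the formal charges on N8 and N7 are gone from the drawn product.

A drawing carries no distances and no energies, and a careful reader has to ask for them one at a time. How long are the forming bonds at each transition state? Where on the path does each transition state stand? How high is each barrier, and does the gap between the two mean anything?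

Take the lengths, path by path. The reacting atoms at the transition state of path 1 form a ring of five atoms, and the optimised structure has 2.28 Å for C3-C6 and 2.33 Å for N7-C1 at the transition state of path 1. Path 2 also has a ring of five atoms at its saddle point, and the calculation there shows 2.29 Å for C3-C1 and 2.33 Å for N7-C6 at the transition state of path 2.

A length is one thing and the change in bonding is another. For the second, by bond order is meant the Wiberg bond order in the IAO basis, at B3LYP-D3(BJ)/def2-SVP. How do the two saddle points compare on that count? The two paths are about the same in the mean share of their change in bond order that the two forming bonds have made and the synchronicity, all at the transition state. And where do they stand along their paths? The transition state is early in both paths.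

What differs between the paths is the pairing of atoms: C3 meets the methyl-bearing carbon C6 on path 1 and the cyclopentyl-bearing carbon C1 on path 2. Does that difference show up in the energy? The terms have to be settled before any value is quoted: unless something else is named, an energy here is an electronic energy at ωB97M-V/def2-TZVP on geometries from B3LYP-D3(BJ)/def2-SVP in the gas phase and a barrier is counted from the separated molecules.

How high, then, is each barrier? The barrier in electronic energy above the separated molecules at ωB97M-V/def2-TZVP//B3LYP-D3(BJ)/def2-SVP in the gas phase on path 1, 17.2 kcal/mol, and that on path 2, 16.8 kcal/mol, are about the same. Is the gap between them large enough to carry any weight? The barrier in electronic energy above the separated molecules at ωB97M-V/def2-TZVP//B3LYP-D3(BJ)/def2-SVP in the gas phase of path 2 and that of path 1 lie 0.4 kcal/mol apart, which counts as about the same. Can a verdict be drawn from these two values? Path 2 and path 1 lie too close to name a winner.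

The two products are different molecules, and the overall change is a separate question from the barrier. What does the calculation have for it? The reaction energy in electronic energy between the separate, relaxed molecules of the two sides at ωB97M-V/def2-TZVP//B3LYP-D3(BJ)/def2-SVP in the gas phase on path 1, -58.9 kcal/mol, and that on path 2, -57.9 kcal/mol, are about the same.

One check remains for a sceptic. What does a second look at the two barriers show? The barrier in electronic energy above the separated molecules at B3LYP-D3(BJ)/def2-SVP in the gas phase on path 1, 14.1 kcal/mol, and that on path 2, 13.7 kcal/mol, are about the same.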